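`Clc1ccc([CH:4]=[N+:1]=[N-:2])cc1.FC(F)[C:9]#[CH:7]`

The diazo carbon C4 carries one hydrogen and a para-chlorophenyl ring, and it is bonded to N1, the middle nitrogen, with N2 at the end of the chain. In the alkyne, C7 is the terminal carbon with its hydrogen, and C9 bears a difluoromethyl group. The reaction as drawn is `Clc1ccc([CH:4]=[N+:1]=[N-:2])cc1.FC(F)[C:9]#[CH:7]>>FC(F)[C:9]1=[CH:7][C@@H:4](c2ccc(Cl)cc2)[N:1]=[N:2]1`. The step drawn here, read from left to right, is a 1,3-dipolar cycloaddition of a diazo compound to an alkyne. The new bonds are C4-C7 and N2-C9, and with them a ring of five atoms closes, holding C4, N1, N2, C9 and C7.

How high should the barrier be? The forecaster reasoned that the para-chlorophenyl group would stabilise the diazo reactant somewhat. It expected that effect to raise the barrier. The forecaster argued that the difluoromethyl group would lower the empty orbital of the alkyne and improve the match with the filled orbital of the diazo compound. It judged this to be the main accelerating effect.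

And how far should the energy fall on the way to the product? The forecaster reasoned that the weak pi bond of the alkyne would make the ring closure release energy. It expected the product to be less stabilised than a tautomerised ring would be. That should hold the release of energy back somewhat.

The climb itself comes next. What follows is electronic energy at ωB97M-V/def2-TZVP on geometries from B3LYP-D3(BJ)/def2-SVP in the gas phase wherever nothing else is named, with each barrier counted from the separated molecules. The calculation finds a barrier in electronic energy above the separated molecules at ωB97M-V/def2-TZVP//B3LYP-D3(BJ)/def2-SVP in the gas phase that comes to 12.7 kcal/mol. The blind forecast of 13.0 kcal/mol for the barrier in electronic energy above the separated molecules at ωB97M-V/def2-TZVP//B3LYP-D3(BJ)/def2-SVP in the gas phase lies 0.3 kcal/mol over the calculated value and counts as a hit.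

From which point is that climb counted? At the reactant end of the path lies a minimum of its own, the complex of the two partners. From this minimum the calculation has a barrier in electronic energy above the complex of the two partners at ωB97M-V/def2-TZVP//B3LYP-D3(BJ)/def2-SVP in the gas phase that comes to 17.2 kcal/mol.

The gap between the two zeros is the next question. Counted from the complex of the two partners the barrier in electronic energy at B3LYP-D3(BJ)/def2-SVP in the gas phase is 6.6 kcal/mol higher than counted from the separated molecules. The depth of the complex is no sharp number here: in a double-zeta basis close partners borrow each other's basis functions, and that lowers both the complex and the transition state by a few kcal/mol against the separated molecules.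

What do other levels make of the same saddle point? On the geometries optimised at B3LYP-D3(BJ)/def2-SVP, the saddle point's and those of the minima on both sides, the barrier in electronic energy above the separated molecules in the gas phase comes to 9.7 kcal/mol at B3LYP-D3(BJ)/def2-SVP, 14.3 kcal/mol at B3LYP/6-31G(d), 14.6 kcal/mol at M06-2X/def2-TZVP, 9.0 kcal/mol at PBE0-D3(BJ)/def2-SVP and 12.7 kcal/mol at ωB97M-V/def2-TZVP. Set against the geometry's own level, going from B3LYP-D3(BJ)/def2-SVP to B3LYP/6-31G(d)//B3LYP-D3(BJ)/def2-SVP, in electronic energy in the gas phase, raises the barrier, counted from the separated molecules, by 4.6 kcal/mol. The second comparison runs the same way: going from B3LYP-D3(BJ)/def2-SVP to M06-2X/def2-TZVP//B3LYP-D3(BJ)/def2-SVP, in electronic energy in the gas phase, raises the barrier, counted from the separated molecules, by 4.9 kcal/mol. In the third, going from B3LYP-D3(BJ)/def2-SVP to PBE0-D3(BJ)/def2-SVP//B3LYP-D3(BJ)/def2-SVP, in electronic energy in the gas phase, moves the barrier, counted from the separated molecules, by 0.7 kcal/mol, which counts as about the same.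

The medium remains. For acetonitrile, going from the gas phase to a conductor-like polarizable continuum model of acetonitrile at B3LYP-D3(BJ)/def2-SVP, in electronic energy, moves the barrier, counted from the separated molecules, by 0.7 kcal/mol, which counts as about the same, and going from the gas phase to the SMD (solvation model based on density) continuum model of acetonitrile at B3LYP-D3(BJ)/def2-SVP, in electronic energy, moves the barrier, counted from the separated molecules, by 0.1 kcal/mol, which counts as about the same. For toluene, going from the gas phase to a conductor-like polarizable continuum model of toluene at B3LYP-D3(BJ)/def2-SVP, in electronic energy, moves the barrier, counted from the separated molecules, by 0.5 kcal/mol, which counts as about the same, and going from the gas phase to the SMD (solvation model based on density) continuum model of toluene at B3LYP-D3(BJ)/def2-SVP, in electronic energy, moves the barrier, counted from the separated molecules, by 0.1 kcal/mol, which counts as about the same.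

Where does the step lead? The path ends with a reaction energy in electronic energy between the minima at the two ends of the path at ωB97M-V/def2-TZVP//B3LYP-D3(BJ)/def2-SVP in the gas phase that comes to -51.7 kcal/mol. Next comes a reaction energy in electronic energy between the minima at the two ends of the path at B3LYP-D3(BJ)/def2-SVP in the gas phase that comes to -45.6 kcal/mol. There is also a reaction energy in electronic energy between the separate, relaxed molecules of the two sides at ωB97M-V/def2-TZVP//B3LYP-D3(BJ)/def2-SVP in the gas phase that comes to -56.2 kcal/mol. The blind forecast of -41.0 kcal/mol for the reaction energy in electronic energy between the separate, relaxed molecules of the two sides at ωB97M-V/def2-TZVP//B3LYP-D3(BJ)/def2-SVP in the gas phase lies 15.2 kcal/mol over the calculated value.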